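In `CC(=O)/[CH:4]=[N+:6](\C)[CH2-:8].C/[CH:7]=[CH:1]\OC(F)(F)F>>CC(=O)[C@H:4]1[N:6](C)[CH2:8][C@@H:1](OC(F)(F)F)[C@H:7]1C` I have to make two bonds, C4-C7 and C8-C1. C7-C1 drops to a single bond, and so does C4-N6. The new ring runs through C4, N6, C8, C1 and C7. I write the dipole down once: `CC(=O)/[CH:4]=[N+:6](\C)[CH2-:8]`. It stays the same in both reactions. The one change sits on the alkene. In one member the alkene is `C/[CH:7]=[CH:1]\OC(F)(F)F`, with a trifluoromethoxy group on C1. In the other it is `C/[CH:7]=[CH:1]\C(F)(F)F`, with a trifluoromethyl group on C1. So the group stands directly on a reacting atom: C1 gains the new bond to C8. Its neighbour C7 carries a methyl group and gains the new bond to C4.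

I put my questions down now. What does this swap do to the barrier? Which new bond responds at the transition state? What happens to the charge on C1?

I fix how to read the energies: unless the sentence names something else, read every energy as electronic energy at ωB97M-V/def2-TZVP on geometries from B3LYP-D3(BJ)/def2-SVP in the gas phase and every barrier as measured from the separated molecules. On the barrier itself, going from the trifluoromethyl member to the trifluoromethoxy member raises the barrier in electronic energy above the separated molecules at ωB97M-V/def2-TZVP//B3LYP-D3(BJ)/def2-SVP in the gas phase by 5.6 kcal/mol, from 0.5 kcal/mol to 6.1 kcal/mol.

Now I go to the transition states. I fix the second convention: bond orders are Wiberg bond orders in the IAO basis and charges are IAO charges, at B3LYP-D3(BJ)/def2-SVP. For their place on the path, the transition state is early in both members.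

The group stands on C1. The bond I ask about next is C8-C1. Here the calculation has C8-C1 at the transition state of the trifluoromethyl member, 2.32 Å, is longer than that bond at the transition state of the trifluoromethoxy member, 2.21 Å. Then I take the other new bond: C4-C7 at the transition state of the trifluoromethyl member, 2.43 Å, is shorter than that bond at the transition state of the trifluoromethoxy member, 2.52 Å.

I move on and compare the two bonds inside each member. C4-C7 at the transition state of the trifluoromethyl member, 2.43 Å, is longer than C8-C1, 2.32 Å. I note the progress of that pair: at the transition state of the trifluoromethyl member, C8-C1 and C4-C7 are about equally far along. Now I turn to the other member's pair: C8-C1 at the transition state of the trifluoromethoxy member, 2.21 Å, is shorter than C4-C7, 2.52 Å.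

Next come the charges on the alkene carbons. I start with the atom that carries the group: the charge on C1 at the transition state of the trifluoromethoxy member, 0.00 e, is more positive than that at the transition state of the trifluoromethyl member, -0.25 e. I check its neighbour: the charge on C7 at the transition state of the trifluoromethyl member, -0.11 e, is more positive than that at the transition state of the trifluoromethoxy member, -0.16 e. I look across at the two carbon ends of the dipole, where the two members are about the same in the charge on C4 and the charge on C8, all at the transition state.

Where does the step end? The reaction energy in electronic energy between the separate, relaxed molecules of the two sides at ωB97M-V/def2-TZVP//B3LYP-D3(BJ)/def2-SVP in the gas phase for the trifluoromethyl member, -60.9 kcal/mol, and that for the trifluoromethoxy member, -61.3 kcal/mol, are about the same.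

I set one more pair of barriers beside the first: the barrier in electronic energy above the separated molecules at B3LYP-D3(BJ)/def2-SVP in the gas phase for the trifluoromethoxy member, 2.3 kcal/mol, is higher than that for the trifluoromethyl member, -3.9 kcal/mol.

Does the C8-C1 distance at the transition state go along with the barrier here?

In this pair the lower barrier in electronic energy above the separated molecules at ωB97M-V/def2-TZVP//B3LYP-D3(BJ)/def2-SVP in the gas phase goes with the longer C8-C1 distance at the transition state.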